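The forecaster saw the two structures, the bonds that change, the level and the medium, and it saw no number of the calculation. Drawn out, the step is `c1ccc([CH:3]=[N+:8]=[N-:1])cc1.FC(F)[C:2]#[CH:9]>>FC(F)[C:2]1=[CH:9][C@@H:3](c2ccccc2)[N:8]=[N:1]1`. The step drawn here, read from left to right, is a 1,3-dipolar cycloaddition of a diazo compound to an alkyne. Partner A is `[N-:1]=[N+:8]=[CH:3]c1ccccc1`, which bears N1, C3 and N8, and partner B is `[CH:9]#[C:2]C(F)F`, which bears C2 and C9.

Reading the drawing atom by atom, C3 carries the phenyl group and a hydrogen. It is joined to N8, and N8 is joined to the end nitrogen N1. The triple bond runs between C2, which bears the difluoromethyl group, and C9, which carries a hydrogen. Two bonds form, C3-C9 and N1-C2. The product holds a ring of five atoms: C2, C9, C3, N8 and N1. In the drawn product a double bond joins C2 and C9, another joins N1 and N8, and a single bond joins C3 and N8.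

The forecaster reasoned that C3 would be the nucleophilic end of the dipole and N1 the electrophilic end. It reasoned that the difluoromethyl group on C2 would pull electron density out of the triple bond and leave C9 the more electron-poor site. The forecaster expected the main contact to be C3 reaching toward C9. The forecaster thought that C3-C9 would be the shorter forming bond at the transition state, and that N1-C2 would stay noticeably longer. The forecaster reasoned that the step should run easily because two pi bonds would become two sigma bonds and a ring would close. Both forming bonds should still be long at the transition state, and the forecaster expected that point to sit early on the path. It guessed a figure for the barrier above the complex of the two partners, and it guessed a length for each forming bond.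

Now to the calculation, and to the path as a whole. Along the path the bonds change in one stage. The new carbon-carbon bond ends as C3-C9 measuring 1.50 Å at the product end of the path, and the optimised saddle point has C3-C9 measuring 2.22 Å at the transition state. The forecast of 2.25 Å for C3-C9 is 0.03 Å longer than the calculated value and counts as a hit. The new carbon-nitrogen bond ends as N1-C2 measuring 1.43 Å at the product end of the path, and the same saddle point has N1-C2 measuring 2.32 Å at the transition state. The forecast of 2.60 Å for N1-C2 is 0.28 Å longer than the calculated value.

Lengths are one measure of a bond, and bond orders are another. Bond orders are Wiberg bond orders in the IAO basis and charges are IAO charges, at B3LYP-D3(BJ)/def2-SVP. The two forming bonds appear as C3-C9 with a bond order of 0.31 at the transition state and N1-C2 with a bond order of 0.24. Of the bonds already in place, the structure has C3-N8 with a bond order of 1.27, C9-C2 with a bond order of 2.56 and N1-N8 with a bond order of 2.30. C3-C9 stands at 30% of its change in bond order, and N1-C2 stands at 22% of its change in bond order. The two forming bonds have made 26% of their change in bond order on average. The calculation adds a synchronicity of 0.84 at the transition state. The blind forecast that the transition state would be early holds: this is an early transition state.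

The frontier orbitals of the two partners come next. Partner A has the HOMO of partner A at -5.6 eV at B3LYP-D3(BJ)/def2-SVP and the LUMO of partner A at -1.7 eV at B3LYP-D3(BJ)/def2-SVP. Partner B has the HOMO of partner B at -8.5 eV at B3LYP-D3(BJ)/def2-SVP and the LUMO of partner B at -0.1 eV at B3LYP-D3(BJ)/def2-SVP. The gap from the HOMO of partner B to the LUMO of partner A at B3LYP-D3(BJ)/def2-SVP, 6.8 eV, is larger than the gap from the HOMO of partner A to the LUMO of partner B at B3LYP-D3(BJ)/def2-SVP, 5.5 eV. Charge moves between the two molecules as well: partner A has given up 0.13 e of charge at the transition state, and partner B has taken up 0.13 e of charge at the transition state.

Now for the energies. The level is ωB97M-V/def2-TZVP//B3LYP-D3(BJ)/def2-SVP in the gas phase and the energies are given in electronic energy, unless something else is named; a barrier is counted from the complex of the two partners. The step from end to end comes to a reaction energy of -52.0 kcal/mol in electronic energy between the minima at the two ends of the path at ωB97M-V/def2-TZVP//B3LYP-D3(BJ)/def2-SVP in the gas phase. Getting both molecules into the shape of the saddle point costs energy. The electronic distortion energy of partner A at B3LYP-D3(BJ)/def2-SVP in the gas phase, 16.3 kcal/mol, is larger than that of partner B, 8.5 kcal/mol. The 16.3 kcal/mol of electronic energy to distort partner A, the 8.5 kcal/mol of electronic energy to distort partner B and the electronic interaction energy of -15.3 kcal/mol between them add up to the barrier of 9.5 kcal/mol in electronic energy above the separated molecules at B3LYP-D3(BJ)/def2-SVP in the gas phase. For the height of the step itself, the calculation gives a barrier of 16.8 kcal/mol in electronic energy above the complex of the two partners at ωB97M-V/def2-TZVP//B3LYP-D3(BJ)/def2-SVP in the gas phase. The blind forecast of 13.0 kcal/mol for the barrier in electronic energy above the complex of the two partners at ωB97M-V/def2-TZVP//B3LYP-D3(BJ)/def2-SVP in the gas phase lies 3.8 kcal/mol under the calculated value.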